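As a synthetic chemist, I look at one drawing and ask: what does it cost to get from the left side to the right side of `C[Si-:8](C)[S@H+:4]CC1CCCC1>>C[SiH:8](C)[S:4]CC1CCCC1`?

On the left, S4 holds H4, a cyclopentylmethyl group and a bond to Si8, and Si8 carries two methyl groups. S4 has a formal plus charge and Si8 a formal minus charge. On the right, the former H4 sits on Si8, S4 keeps its carbon group and its bond to Si8, and both formal charges have gone. The Si8-H4 bond forms and the S4-H4 bond breaks.

The step drawn here, read from left to right, is a shift of a hydrogen from sulfur to silicon in the Lewis adduct of a silylene with a single thiol molecule, the second half of the insertion into the S-H bond, computed in the gas phase.

That leaves plain questions for the saddle point. How stretched are the two bonds to H4 there? Has one of them moved further than the other? Where does the saddle point lie between the two ends?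

The starting structure has an S4-H4 distance of 1.35 Å at the reactant end of the path. The saddle point has Si8-H4 at 1.70 Å and S4-H4 at 1.60 Å at the transition state. At the other end comes an Si8-H4 distance of 1.49 Å at the product end of the path.

Charges are IAO charges and bond orders are Wiberg bond orders in the IAO basis, at B3LYP-D3(BJ)/def2-SVP. By bond order, at the transition state, Si8-H4 and S4-H4 are about equally far along. In numbers, Si8-H4 has covered 55% of the way to its product bond order at the transition state, and S4-H4 has covered 54% of the way to its product bond order. The transition state is central, and along the path the bonds change in one stage.

What happens to the charges on the two heavy atoms as H4 crosses over? The calculation puts Si8 with a charge of 0.28 e at the reactant end of the path and Si8 with a charge of 0.51 e at the transition state. On the sulfur side, the same two points carry S4 with a charge of 0.16 e at the reactant end of the path and S4 with a charge of -0.08 e at the transition state.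

Now for the price of the crossing. For the energies, the level is ωB97M-V/def2-TZVP//B3LYP-D3(BJ)/def2-SVP in the gas phase, the energies are given in electronic energy with zero-point energy and a barrier is counted from the minimum at the reactant end of the path, unless something else is named. Getting over the saddle point takes a barrier of 10.4 kcal/mol above the minimum at the reactant end of the path, in electronic energy with zero-point energy at ωB97M-V/def2-TZVP//B3LYP-D3(BJ)/def2-SVP in the gas phase. The step ends at a -54.1 kcal/mol reaction energy between the minima at the two ends of the path, in electronic energy with zero-point energy at ωB97M-V/def2-TZVP//B3LYP-D3(BJ)/def2-SVP in the gas phase.

And what happens to the barrier once the molecule sits in a surrounding medium? The barrier, counted from the minimum at the reactant end of the path, rises by 1.5 kcal/mol on the way from the gas phase into the SMD (solvation model based on density) continuum model of toluene, at B3LYP-D3(BJ)/def2-SVP, in electronic energy, and the barrier, counted from the minimum at the reactant end of the path, rises by 3.3 kcal/mol on the way from the gas phase into the SMD (solvation model based on density) continuum model of acetonitrile, at B3LYP-D3(BJ)/def2-SVP, in electronic energy.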